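Which groups sit on the reacting atoms of `C[C:7](=O)[N:6](C)[CH:5](C)[O:8]O>>C/[N:6]=[CH:5]\C.C[C:7](=O)[O:8]O`? N6 is the nitrogen of an amide: it bears a methyl group, the acetyl group through C7, and C5. C5 is a saturated carbon with a hydrogen, a methyl group and O8. O8 is the inner oxygen of a hydroperoxy group, whose outer oxygen carries the hydrogen. C7 bears its carbonyl oxygen and a methyl group.

What is called its class here: steps of two public data sets, computed anew, whose bonds form, break and change in order between the same elements and in the same pattern as this one's.

Which bonds does the step take apart? Two bonds break in the same step. N6-C7, the amide bond, breaks, and C5-O8 breaks, which takes the hydroperoxy group off C5.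

Which bonds does it build? C7-O8 forms, so the acetyl group passes from N6 to O8. C5-N6 rises to a double bond. The oxygen-oxygen bond of the hydroperoxy group and the carbonyl group on C7 stay as drawn.

How are the reacting atoms linked along the way? In the reactant, the chain O8, C5, N6, C7 joins the two atoms of the new bond. At the saddle point the reacting atoms form a ring of four atoms: C5, N6, C7 and O8.

What comes out? One molecule gives two. The imine contains C5 and N6: C5 now bears its hydrogen and its methyl group beside the double bond, and N6 bears its methyl group. Peracetic acid contains C7 and O8: C7 now bears O8 in place of N6, and O8 remains bound to the outer oxygen.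

The geometries come from B3LYP-D3(BJ)/def2-SVP; the barriers, electronic energies in the gas phase, count from the minimum at the reactant end of the path. The barrier of this step: 53.9 kcal/mol at M06-2X/def2-TZVP; 50.6 kcal/mol at ωB97M-V/def2-TZVP; the move, -3.3 kcal/mol. Among the 143 steps of its class computed alike the median move is -3.2 kcal/mol; between -3.8 kcal/mol and -2.0 kcal/mol lie eight of ten: this step lies inside that span. Add the class's median to a barrier at M06-2X/def2-TZVP: in eight of ten or more of these steps the sum lay within 1.2 kcal/mol of the barrier at ωB97M-V/def2-TZVP; on a next step of the class allow for as much. For this step the sum is 50.7 kcal/mol and the barrier at ωB97M-V/def2-TZVP 50.6 kcal/mol: 0.1 kcal/mol apart, within the allowance; without the median added the miss is 3.3 kcal/mol; this step is one of the 143 steps counted.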